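Which bonds have to be made and broken on the way from left to right? Read the drawing: `O=[C:3]1[CH2:7][C:6](C2CCCC2)=[CH:9][CH2:8][O:5]1>>O=[C:3]=[O:5].C1CCC([C:6](=[CH2:7])[CH:9]=[CH2:8])C1`. As drawn, from left to right, this step is a retro-hetero-Diels-Alder loss of carbon dioxide from a 3,6-dihydro-2-pyranone to a diene. What is the reactant, then? The reactant `O=[C:3]1[CH2:7][C:6](C2CCCC2)=[CH:9][CH2:8][O:5]1` is a six-membered ring of C3, C7, C6, C9, C8 and O5, a cyclic ester with its carbonyl carbon at C3 and its ring oxygen at O5. Which bonds go? C7-C3 breaks and C8-O5 breaks, and no two atoms that were apart become bonded. What do you get from the ester group? C3 and O5 become part of carbon dioxide, `O=[C:3]=[O:5]`, and O5-C3 rises to a double bond. The four carbons C7, C6, C9 and C8 make up the diene `[CH2:8]=[CH:9][C:6](=[CH2:7])C1CCCC1`. What happens along that chain? C7-C6 rises to a double bond, C9-C8 rises to a double bond, and C6-C9 drops to a single bond. What sits at the reacting atoms? C7 and C8 are ring methylene carbons, and each ends as a terminal methylene of the diene. C9 carries one hydrogen. C6 carries no hydrogen and bears the cyclopentyl ring, on an inner carbon of the diene. The geometries are those optimised in the gas phase, and a solvent model enters by single-point energies on them; the level is B3LYP-D3(BJ)/def2-SVP throughout, and the kind of energy is electronic; a barrier is counted from the reactant at its lowest located minimum. In the gas phase this step's barrier is 37.9 kcal/mol; in a conductor-like polarizable continuum model of toluene it is 36.3 kcal/mol: the change of medium shifts the barrier by -1.6 kcal/mol. In the class as counted, 493 steps, the median shift of the barrier is -1.2 kcal/mol; eight of ten lie between -2.2 kcal/mol and -0.4 kcal/mol; this step is one of the counted; it lies within that span. For a further step that belongs to this class, take 1.2 kcal/mol off its barrier in the gas phase to estimate the one in the conductor-like model of toluene; that estimate has a margin of 1.0 kcal/mol, the span's greatest distance from the median; what the margin covers is the shift's spread among the counted steps, not a model's error; more than half of the median shift is margin here (1.0 kcal/mol of 1.2 kcal/mol): the direction carries to a further step, the size much less so. Taking this step as the case, 37.9 kcal/mol less 1.2 kcal/mol is 36.7 kcal/mol; in the conductor-like model of toluene the calculation finds 36.3 kcal/mol, and that leaves 0.4 kcal/mol, inside the margin; with nothing taken off the gap would be 1.6 kcal/mol.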